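Take only what the drawing settles. In `C1CC1/[CH:6]=[CH:4]/[CH:3]=[CH2:8].N#C[C:2](C#N)=[CH2:9]>>N#C[C:2]1(C#N)[C@@H:6](C2CC2)[CH:4]=[CH:3][CH2:8][CH2:9]1` the alkene partner `[CH2:9]=[C:2](C#N)C#N` carries both cyano groups on C2 and has a bare methylene end at C9. The diene `[CH2:8]=[CH:3]/[CH:4]=[CH:6]/C1CC1` has a bare methylene end at C8 and, at its other terminus C6, a cyclopropyl group. The second reaction differs in that one group: `[CH2:8]=[CH:3]/[CH:4]=[CH:6]/C` puts a methyl group on C6, and the partner is common to both. Two bonds form, C8-C9 and C6-C2, and a six-membered ring closes. C3-C4 rises to a double bond, while C8-C3, C4-C6 and C9-C2 drop to single bonds. The varied group sits directly on C6, an atom that gains a bond; C8 carries only hydrogens.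

What has to be known? Does the exchange on C6 touch the barrier at all, and in which direction? Does it reach C6-C2, the bond at its own atom? Does anything reach C8-C9 at the other end?

For what comes now, energies are given in electronic energy at ωB97M-V/def2-TZVP//B3LYP-D3(BJ)/def2-SVP in the gas phase and a barrier is counted from the separated molecules, unless something else is named. The barrier is the thing to pin down, and in the calculation from the methyl member to the cyclopropyl member the barrier in electronic energy above the separated molecules at ωB97M-V/def2-TZVP//B3LYP-D3(BJ)/def2-SVP in the gas phase goes down by 1.8 kcal/mol, from 10.3 kcal/mol to 8.5 kcal/mol.

A barrier alone leaves the bonds unexamined. Each transition state has to be looked at in turn. By bond order is meant the Wiberg bond order in the IAO basis, by charge the IAO charge, at B3LYP-D3(BJ)/def2-SVP.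

Begin at the atom that carries the change: how does C6-C2 stand against C8-C9 with cyclopropyl on C6? At the transition state of the cyclopropyl member, C6-C2 is less advanced than C8-C9. And with methyl on C6? At the transition state of the methyl member, C8-C9 is further along than C6-C2.

Where on the path does the saddle point lie? The transition state is early in both members.

Is a difference hiding in the progress of the bonds, or in the charges on the four carbons that gain bonds? Across the pair, the two members are about the same in the share of its change in bond order that C8-C9 has made, the share of its change in bond order that C6-C2 has made, the charge on C8, the charge on C6, the charge on C9 and the charge on C2, all at the transition state.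

Where does the step end? For its end, the calculation has it that the reaction energy in electronic energy between the separate, relaxed molecules of the two sides at ωB97M-V/def2-TZVP//B3LYP-D3(BJ)/def2-SVP in the gas phase for the methyl member, -47.4 kcal/mol, and that for the cyclopropyl member, -47.1 kcal/mol, are about the same.

One check remains: how far does the effect on the barrier hang on the level of theory? For comparison, the barrier in electronic energy above the separated molecules at B3LYP-D3(BJ)/def2-SVP in the gas phase for the cyclopropyl member, 1.0 kcal/mol, is lower than that for the methyl member, 3.4 kcal/mol.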